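The oxazol-2-yl member: `C[C:1](=[O:3])[O:6][CH2:7][CH2:8]c1ncco1>>C[C:1]([OH:3])=[O:6].c1coc([CH:8]=[CH2:7])n1`. The 3-cyanophenyl member: `C[C:1](=[O:3])[O:6][CH2:7][CH2:8]c1cccc(C#N)c1>>C[C:1]([OH:3])=[O:6].N#Cc1cccc([CH:8]=[CH2:7])c1`.

The pair shown is made of two reactions of a single class: from left to right as drawn, an ester pyrolysis (syn elimination of an acid from a carboxylic or carbonic ester) each time.

Both reactions share the same ester end and the same two-carbon chain. On the left-hand side stands an acetate: its carbonyl carbon C1 carries O3 by a double bond and O6 by a single bond, O6 is joined to the methylene carbon C7, and C7 is joined to C8, which bears H8. On the right-hand side of each reaction stand two molecules, acetic acid and an alkene whose two double-bonded carbons are C8 and C7. The right-hand side has one new bond, O3-H8, and has lost C8-H8 and C7-O6. C8-C7 rises to a double bond, O6-C1 rises to a double bond, and C1-O3 drops to a single bond. The one group that is changed is the group on C8. In the oxazol-2-yl member it is an oxazole ring, bound to C8 through the ring carbon between the ring oxygen and the ring nitrogen. In the 3-cyanophenyl member it is a benzene ring bound to C8, with a cyano group further off, at the meta position of that ring. Each ring sits directly on C8, an atom whose bonds change, on both sides of the reaction.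

A reaction energy is, for both members, the difference between the separate, relaxed molecules of the two sides, left-hand side subtracted from right-hand side; only the medium changes; the reaction energies stay electronic and at B3LYP-D3(BJ)/def2-SVP; reactants and products keep their gas-phase structures, and the solvent model is applied to these in a single-point calculation; two reaction energies within 1.0 kcal/mol of each other are too close to call; otherwise the more negative one is named as the lower. The oxazol-2-yl member's reaction energy in the gas phase amounts to 17.4 kcal/mol, the 3-cyanophenyl member's to 18.7 kcal/mol; the difference comes to 1.3 kcal/mol, and the lower value belongs to the oxazol-2-yl member. In a conductor-like polarizable continuum model of acetonitrile the reaction energy of the oxazol-2-yl member is 14.8 kcal/mol and that of the 3-cyanophenyl member 16.2 kcal/mol: the oxazol-2-yl member is lower in reaction energy by 1.4 kcal/mol. On paper, the 3-cyanophenyl member's reaction forwards and the oxazol-2-yl member's backwards add up to an exchange, whose energy is the 3-cyanophenyl member's reaction energy less the oxazol-2-yl member's. Between the gas phase and the conductor-like model of acetonitrile the shifts in reaction energy are -2.6 kcal/mol for the oxazol-2-yl member, -2.5 kcal/mol for the 3-cyanophenyl member; the difference reads +1.3 kcal/mol in the gas phase and +1.4 kcal/mol in the conductor-like model of acetonitrile and so changes by 0.1 kcal/mol. From 168 reactions of this class 156 pairs were formed and counted: one reaction energy shifts by 2.9 kcal/mol and a pair's difference by 0.3 kcal/mol (median sizes); in eight pairs out of ten the difference changes by 0.6 kcal/mol at most; ranking is possible in the gas phase for 87 pairs: in the conductor-like model of acetonitrile the ranking comes out the same in 75, opposite in none, too close to call in 12; that count includes this pair. On a further pair from this class, no correction is applied: the difference in the gas phase is taken over in the conductor-like model of acetonitrile, and eight times out of ten that misses by 0.6 kcal/mol or less; of the 87 ranked pairs the ranking survives in 75; the 0.3 kcal/mol of a difference compares with 2.9 kcal/mol for a reaction energy on its own: at least double; what is measured is the change of medium, not the error of the continuum model. This pair's own difference changes by 0.1 kcal/mol between the two settings, within the rule's 0.6 kcal/mol; in the gas phase as in the conductor-like model of acetonitrile, the lower reaction energy belongs to the oxazol-2-yl member.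

How often such an estimate holds was counted on some computed cases of the class; for further cases it may hold less often.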